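What sits on the reacting atoms? In `CS/[CH:5]=[CH:6]/[CH:9]=[CH2:7].FC(F)[CH:3]=[O:2]>>CS[C@H:5]1[CH:6]=[CH:9][CH2:7][C@H:3](C(F)F)[O:2]1` the diene carries a methylthio group on C5, and C5 gains a bond to O2 of the aldehyde. The aldehyde carbon C3 bears a difluoromethyl group and gains a bond to C7, a methylene end. Two bonds form, C7-C3 and C5-O2. C9-C6 rises to a double bond, while C6-C5, C7-C9 and C3-O2 drop to single bonds. The product has a ring of six atoms that holds O2.

What is changed? The second diene, `[CH2:7]=[CH:9]/[CH:6]=[CH:5]/C1CC1`, has a cyclopropyl group on C5 in place of the methylthio group, and everything else is unchanged. The one change sits directly on an atom that gains a bond.

What should this swap do? The forecaster reasoned that the carbon-carbon bond would lead and the carbon-oxygen bond would lag. Positive charge should then build on C5. Any group there that feeds electron density into that centre should lower the barrier. The forecaster thought that a cyclopropyl group could help through its bent ring bonds. The forecaster argued that sulfur would offer its lone pairs directly and raise the occupied frontier orbital of the diene. Both effects of sulfur should point the same way. The forecaster judged this donation to be markedly stronger than anything the cyclopropyl group could give. It concluded that the methylthio diene would have the lower barrier and that a clear gap would separate the two.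

How do the two barriers stand? The setting, unless another is named: electronic energy, ωB97M-V/def2-TZVP//B3LYP-D3(BJ)/def2-SVP, the gas phase, with a barrier measured from the separated molecules. As to the order of the two members, the blind forecast that the methylthio member would have the lower barrier holds: the barrier in electronic energy above the separated molecules at ωB97M-V/def2-TZVP//B3LYP-D3(BJ)/def2-SVP in the gas phase for the methylthio member, 13.5 kcal/mol, is lower than that for the cyclopropyl member, 15.2 kcal/mol. Put as a difference, the barrier in electronic energy above the separated molecules at ωB97M-V/def2-TZVP//B3LYP-D3(BJ)/def2-SVP in the gas phase of the cyclopropyl member lies 1.7 kcal/mol above that of the methylthio member. The blind forecast of 2.5 kcal/mol for the gap by which the methylthio member would lie below the other, both barriers taken in electronic energy above the separated molecules at ωB97M-V/def2-TZVP//B3LYP-D3(BJ)/def2-SVP in the gas phase, came out 0.8 kcal/mol too large, which counts as a hit.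

What do the two transition states look like? Bond orders are Wiberg bond orders in the IAO basis and charges are IAO charges, at B3LYP-D3(BJ)/def2-SVP. The group sits on C5, and the new bond at that atom is C5-O2. Its partner in the ring closure is C7-C3. At the transition state of the methylthio member, C5-O2 is less advanced than C7-C3, and C7-C3 is further along than C5-O2 at the transition state of the cyclopropyl member. The transition state is early in both members. Set side by side, the two members are about the same in the share of its change in bond order that C7-C3 has made, the share of its change in bond order that C5-O2 has made, the charge on C7, the charge on C3 and the charge on O2, all at the transition state.

One reacting atom remains, the one that carries the change. The charge on C5 at the transition state of the methylthio member, -0.14 e, is more negative than that at the transition state of the cyclopropyl member, 0.02 e.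

Where does the step end? The reaction energy in electronic energy between the separate, relaxed molecules of the two sides at ωB97M-V/def2-TZVP//B3LYP-D3(BJ)/def2-SVP in the gas phase for the methylthio member, -36.4 kcal/mol, is lower than that for the cyclopropyl member, -33.6 kcal/mol.

And the barriers at the level used for the geometries? The barrier in electronic energy above the separated molecules at B3LYP-D3(BJ)/def2-SVP in the gas phase for the methylthio member, 6.7 kcal/mol, is lower than that for the cyclopropyl member, 8.6 kcal/mol.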